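Methoxymethyl member: `COC[C@@H:4]1[CH:9]=[CH:3][CH2:8][O:7][S@:6]1=O>>COC/[CH:4]=[CH:9]/[CH:3]=[CH2:8].O=[S:6]=[O:7]`

2-fluorophenyl member: `O=[S@@:6]1[O:7][CH2:8][CH:3]=[CH:9][C@H:4]1c1ccccc1F>>O=[S:6]=[O:7].Fc1ccccc1/[CH:4]=[CH:9]/[CH:3]=[CH2:8]`

The two reactions shown share their class: either one, taken from left to right as drawn, is a retro-hetero-Diels-Alder loss of sulfur dioxide from a sultine to a diene.

One change separates the two structures: the group on C4 is methoxymethyl in the methoxymethyl member and 2-fluorophenyl in the 2-fluorophenyl member. Each left-hand side is one molecule, a six-membered ring running C4, C9, C3, C8, O7, S6 and back to C4, with a double bond between C9 and C3 and a doubly bonded oxygen on S6 outside the ring. Each right-hand side is two molecules: an open-chain diene with C4, C9, C3 and C8 in a row, and sulfur dioxide, which holds S6, O7 and that outer oxygen. The bond changes are the same for both members. C4-S6 breaks and C8-O7 breaks, opening the ring in two places. C4-C9 rises to a double bond, and so do C3-C8 and O7-S6. C9-C3 drops to a single bond. The changed group sits directly on C4, an atom whose bonds change, on both sides of the arrow. On the right, C4 is the substituted end of the diene and C8 its methylene end.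

Both reaction energies are defined alike: the difference between the separate, relaxed molecules of the two sides, with the left-hand side subtracted; only the medium changes; the reaction energies stay electronic and at B3LYP-D3(BJ)/def2-SVP; structures are not part of the comparison: reactants and products are the gas-phase ones in both media; a difference of 1.0 kcal/mol or less is too close to call; above that, the lower reaction energy is the more negative or less positive one.

The reaction energies in the gas phase are 15.2 kcal/mol (the methoxymethyl member) and 11.9 kcal/mol (the 2-fluorophenyl member); the difference comes to 3.3 kcal/mol, and the lower value belongs to the 2-fluorophenyl member.

The methoxymethyl member has a reaction energy of 15.5 kcal/mol in a conductor-like polarizable continuum model of acetonitrile, the 2-fluorophenyl member one of 11.9 kcal/mol; the 2-fluorophenyl member's reaction energy is the lower of the two, by 3.6 kcal/mol.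

On paper, the 2-fluorophenyl member's reaction forwards and the methoxymethyl member's backwards add up to an exchange, whose energy is the 2-fluorophenyl member's reaction energy less the methoxymethyl member's.

On going from the gas phase to the conductor-like model of acetonitrile the reaction energy of the methoxymethyl member shifts by +0.3 kcal/mol, the one of the 2-fluorophenyl member by 0.0 kcal/mol; that takes the difference from -3.3 kcal/mol to -3.6 kcal/mol: a change of 0.3 kcal/mol.

From 221 reactions of this class 240 pairs were formed and counted: the median shift of a reaction energy is 0.6 kcal/mol in size, the median change of a difference 0.3 kcal/mol; eight in ten differences change by 0.7 kcal/mol or less; ranking is possible in the gas phase for 132 pairs: in the conductor-like model of acetonitrile the ranking comes out the same in 120, opposite in none, too close to call in 12; this pair is part of that count.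

For one more pair from the class, take the difference as it stands in the gas phase and use that value in the conductor-like model of acetonitrile: eight pairs out of ten stay within 0.7 kcal/mol; in 120 of the 132 ranked pairs the lower member stays the same; single reaction energies are shifted at least twice as much, 0.6 kcal/mol against 0.3 kcal/mol in the median; agreement between the two settings is counted; the accuracy of the continuum model is a separate matter.

The rule, applied to this pair, misses by 0.3 kcal/mol, within the 0.7 kcal/mol allowed; and the 2-fluorophenyl member keeps the lower reaction energy from the gas phase to the conductor-like model of acetonitrile.

How often such an estimate holds was counted on some computed cases of the class; for further cases it may hold less often.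

A basis as small as def2-SVP describes oxidised sulfur poorly. With the geometries unchanged, a better level, ωB97M-V/def2-TZVP, gives gas-phase reaction energies of +8.7 kcal/mol for the methoxymethyl member and +6.8 kcal/mol for the 2-fluorophenyl member.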